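Student: How high is the barrier for this step, and how long are the two changing bonds at its transition state?

Tutor: Let us begin with the forecaster, who answered before any calculation was available. The forecaster could see the structures and the bonds that change, but it could see no number from the calculation. Here is the reaction as drawn: `c1c(NCc2[c:9](c(OC)cc(Br)c2Br)[O-:2])ccc2c1[nH]c(=O)[nH]2.Fc1ccc(cc1)[CH2:3][Br:8]>>Brc1cc(OC)[c:9]([O:2][CH2:3]c2ccc(F)cc2)c(CNc2cc3[nH]c(=O)[nH]c3cc2)c1Br.[Br-:8]`

The drawing shows an SN2 attack on an alkyl halide by an aryloxide.

Take the drawing slowly. In the substrate, O2 bears the negative charge and is bonded to the ring carbon C9. In the fluorobenzyl bromide, C3 is a methylene carbon bonded to Br8. Between the two sides, O2-C3 forms and C3-Br8 breaks.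

Now follow the forecaster's thinking. The forecaster reasoned that O2 was a soft, fairly weak nucleophile, with its charge spread into the ring and weakened by the two ring bromines. It thought that the amine hydrogen might stabilise the oxygen anion in the reactants, and that giving up part of this stabilisation would raise the barrier. The forecaster argued that the benzylic position would lower the barrier, and that bromide was a good leaving group. The forecaster concluded with a single figure for the barrier. The forecaster reasoned that a weak nucleophile and a benzylic centre would keep O2-C3 long at the saddle point. It expected C3-Br8 to stretch from its reactant length, and it guessed a figure for each of the two bonds.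

Now for the calculated side of your question.

OrbMol v2 (a neural network potential) provided both energies and geometries.

The zero is the partners' complex, in gas-phase electronic energy, unless said otherwise.

Your first question was the barrier, and the computation gives a barrier of 12.6 kcal/mol. The blind guess of 13.0 kcal/mol for the barrier was 0.4 kcal/mol too high. The path started from one starting conformer.

Next comes O2-C3, the new bond. The product shows O2-C3 at 1.45 Å at the path's product end. The saddle point has O2-C3 of length 2.06 Å at the saddle point. The guess of 2.00 Å for O2-C3 lay 0.06 Å too short.

Before the remaining bond, a word on terms: the charges and the Wiberg bond orders are from GFN2-xTB. On the oxygen side, the saddle point has an O2-C3 bond order of 0.27 in the transition structure and a C9-O2 bond order of 1.34. Between the two partners, the substrate has given up charge at the saddle point, and the fluorobenzyl bromide has taken up charge at the transition state.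

The remaining bond in your question is C3-Br8, which breaks. Its saddle point carries a C3-Br8 bond order of 0.50 in the transition state. In the reactant the computation finds C3-Br8 measuring 1.99 Å at the reactant end of the path, and the optimised saddle point has C3-Br8 measuring 2.46 Å at the transition state. The forecast of 2.40 Å for C3-Br8 proved 0.06 Å too short. The potential approximates ωB97M-V in def2-TZVPD.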